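A: In `COC(=O)O[C:3]1=[C:6](OC)[CH2:4][O:8][C:9](=O)[CH2:1]1>>COC(=O)O[C:3]([C:6](OC)=[CH2:4])=[CH2:1].O=[C:9]=[O:8]`, two bonds have to break, C1-C9 and C4-O8.

B: And what has to be made?

A: No new bond joins atoms that were apart; every other change is one of bond order between neighbours. C1-C3 rises to a double bond. C6-C4 rises to a double bond. O8-C9 rises to a double bond. C3-C6 drops to a single bond.

B: Walk me round the ring first. What stands where in `COC(=O)OC1=C(OC)COC(=O)C1`?

A: The ring has six atoms as drawn: C3, C6, C4, O8, C9 and C1, in that order, with C1 closing back onto C3. C3 and C6 share the ring double bond. C3 bears the oxygen of the methyl carbonate group, and C6 bears a methoxy group. C4 and C1 are methylene carbons. C9 is the carbonyl carbon of the ring ester, and O8 is the ring oxygen of that ester.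

B: Which atoms leave, and which stay?

A: C9 leaves with O8 and its carbonyl oxygen as carbon dioxide, `O=C=O`. The four carbons C1, C3, C6 and C4 stay behind as a chain, the diene `[CH2:4]=[C:6](OC)[C:3](=[CH2:1])OC(=O)OC`, with methylene ends at C1 and C4.

B: Do the two oxygen substituents take part in the bond changes?

A: As drawn, they stay where they are: C3 keeps the carbonate oxygen and C6 keeps the methoxy group, and every bond that changes lies in the ring.

B: Take it carbon by carbon, then.

A: C1 gives up C9 and takes a double bond to C3. C4 gives up O8 and takes a double bond to C6. C3 and C6 give up their shared double bond, and each ends with a double bond to its methylene neighbour.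

B: How high is the pass over all of this?

A: Each number in a solvent rests on single points at the gas-phase geometries, in electronic energy at B3LYP-D3(BJ)/def2-SVP, and is set against the gas phase; the barrier is counted from the minimum at the reactant end of the path; up to 0.5 kcal/mol counts as about the same. For the loss of carbon dioxide from this ring, the calculation finds a barrier of 39.0 kcal/mol in the gas phase.

B: With the conductor-like model, acetonitrile lowers the barrier by 3.4 kcal/mol; toluene lowers it by 1.7 kcal/mol.

A: With SMD, acetonitrile lowers the barrier by 3.1 kcal/mol; toluene lowers it by 1.3 kcal/mol.

B: Which of the two continuum models is used, the conductor-like one or SMD, moves the barrier by no more than 0.5 kcal/mol for either solvent.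

A: Charges are IAO charges.

B: The labelled atoms are the ring atoms as drawn, C1, C3, C4, C6, O8 and C9, and at them C1-C9 and C4-O8 break, C1-C3, C6-C4 and O8-C9 rise to double bonds, and C3-C6 drops to a single bond.

A: The labelled atoms bear 0.33 e more charge, whatever its sign, at the transition state than at the reactant end of the path.

A: In every 100 steps computed alike whose labelled atoms bear over 0.10 e more charge, signs aside, at the transition state, acetonitrile in the conductor-like model lowers the barrier in 64, raises it in 16 and leaves it about the same in 20: this step belongs to the 64 with the lower barrier; in SMD acetonitrile lowers this step's barrier.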